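How can one step have several barriers, and which of them is the barrier?

Start with the bonds, in `[CH:8]#[N+:1][NH-:6].COc1cccc([C:9]#[C:5]C)c1>>COc1cccc(-[c:9]2[cH:8][n:1][nH:6][c:5]2C)c1`: C8-C9 has to form and N6-C5 has to form, and nothing drawn on the left comes apart. C8, N1 and N6 make up the three-atom chain of the small partner, with C8 and N6 as its two ends. C9 and C5 are the two alkyne carbons of the other partner. C9 carries the methoxyphenyl ring and C5 carries the methyl group. Once both new bonds stand, the product holds a five-membered ring in which N1 is bonded to N6, and N6 still carries its hydrogen. The step drawn here, read from left to right, is a 1,3-dipolar cycloaddition of a nitrile imine to an alkyne.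

The drawing leaves two things open. From which starting point is the height of the pass counted? And how far does the number move when the same geometries go to another level?

The setting, unless another is named: electronic energy, ωB97M-V/def2-TZVP//B3LYP-D3(BJ)/def2-SVP, the gas phase, with a barrier measured from the separated molecules. The calculation gives the step an 11.0 kcal/mol barrier at ωB97M-V/def2-TZVP//B3LYP-D3(BJ)/def2-SVP in the gas phase, in electronic energy, above the separated molecules.

The two partners also form a complex at the reactant end of the path, a minimum of its own and a second starting point. Counted from there, the saddle point has a 15.9 kcal/mol barrier at ωB97M-V/def2-TZVP//B3LYP-D3(BJ)/def2-SVP in the gas phase, in electronic energy, above the complex of the two partners. The distance between the two zeros has a number of its own: counted from the complex of the two partners the barrier in electronic energy at B3LYP-D3(BJ)/def2-SVP in the gas phase is 6.7 kcal/mol higher than counted from the separated molecules. The depth of the complex is no sharp number here: in a double-zeta basis close partners borrow each other's basis functions, and that lowers both the complex and the transition state by a few kcal/mol against the separated molecules.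

Now the second question, the method. Keep the structures fixed and change only the way their energies are worked out: on the geometries optimised at B3LYP-D3(BJ)/def2-SVP, the saddle point's and those of the minima on both sides, the barrier in electronic energy above the separated molecules in the gas phase comes to 8.5 kcal/mol at B3LYP-D3(BJ)/def2-SVP, 7.0 kcal/mol at B3LYP-D3(BJ)/6-31G(d), 12.9 kcal/mol at M06-2X/def2-TZVP and 11.0 kcal/mol at ωB97M-V/def2-TZVP. Set against the geometry's own level, going from B3LYP-D3(BJ)/def2-SVP to B3LYP-D3(BJ)/6-31G(d)//B3LYP-D3(BJ)/def2-SVP, in electronic energy in the gas phase, lowers the barrier, counted from the separated molecules, by 1.5 kcal/mol. In the same comparison, going from B3LYP-D3(BJ)/def2-SVP to M06-2X/def2-TZVP//B3LYP-D3(BJ)/def2-SVP, in electronic energy in the gas phase, raises the barrier, counted from the separated molecules, by 4.4 kcal/mol.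

That leaves the place where the step leads, the ring on the right of the drawing. The step has a reaction energy of -104.2 kcal/mol at ωB97M-V/def2-TZVP//B3LYP-D3(BJ)/def2-SVP in the gas phase, in electronic energy, between the minima at the two ends of the path. The path also has a reaction energy of -100.0 kcal/mol at B3LYP-D3(BJ)/def2-SVP in the gas phase, in electronic energy, between the minima at the two ends of the path.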